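Study notes: nitrone plus alkyne, one group swapped. Reading the drawing, one member is `C1CC1[N+:6](=[CH2:8])[O-:5].C[C:9]#[C:2]c1cc(F)cc(F)c1>>C[C:9]1=[C:2](c2cc(F)cc(F)c2)[O:5][N:6](C2CC2)[CH2:8]1`, with the 3,5-difluorophenyl group on C2 and a methyl group on C9. The other member is `C1CC1[N+:6](=[CH2:8])[O-:5].C[C:9]#[C:2]C1OCCO1>>C[C:9]1=[C:2](C2OCCO2)[O:5][N:6](C2CC2)[CH2:8]1`, with the 1,3-dioxolan-2-yl group on C2 and the same methyl group on C9. The nitrone `[CH2:8]=[N+:6]([O-:5])C1CC1` is common to both: a cyclopropyl group on N6, two hydrogens on C8, and O5 on the nitrogen. Two bonds form, C8-C9 and O5-C2, and the reacting atoms close a ring of five atoms. The swapped group therefore sits directly on C2, an atom that takes on a new bond.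

From the structures one would expect the whole difference to come from the group on C2. The forecaster reasoned that the aryl ring would conjugate with the triple bond and would lower the empty orbital of the alkyne. It argued that the two fluorine atoms would pull electron density from the ring and would make C2 a better target for the nitrone oxygen. The forecaster thought that the dioxolanyl group would withdraw only through its single bonds and would offer no conjugation. It assumed that the oxygen lone pairs of that group would repel the incoming O5. The forecaster concluded that the 3,5-difluorophenyl member would have the lower barrier by a clear margin.

Unless the sentence names something else, read every energy as electronic energy at ωB97M-V/def2-TZVP on geometries from B3LYP-D3(BJ)/def2-SVP in the gas phase and every barrier as measured from the complex of the two partners. On direction, the blind forecast that the 3,5-difluorophenyl member would have the lower barrier does not hold: the barrier in electronic energy above the complex of the two partners at ωB97M-V/def2-TZVP//B3LYP-D3(BJ)/def2-SVP in the gas phase for the 1,3-dioxolan-2-yl member, 18.7 kcal/mol, is lower than that for the 3,5-difluorophenyl member, 20.1 kcal/mol. The blind forecast of 2.5 kcal/mol for the gap by which the 3,5-difluorophenyl member would lie below the other, both barriers taken in electronic energy above the complex of the two partners at ωB97M-V/def2-TZVP//B3LYP-D3(BJ)/def2-SVP in the gas phase, came out 3.9 kcal/mol too large. In the calculation, the barrier in electronic energy above the complex of the two partners at ωB97M-V/def2-TZVP//B3LYP-D3(BJ)/def2-SVP in the gas phase of the 1,3-dioxolan-2-yl member lies 1.4 kcal/mol below that of the 3,5-difluorophenyl member.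

Now the transition states. Charges are IAO charges and bond orders are Wiberg bond orders in the IAO basis, at B3LYP-D3(BJ)/def2-SVP. Then the two forming bonds: O5-C2 at the swapped carbon, C8-C9 at the carbon with the methyl group. At the transition state of the 3,5-difluorophenyl member, C8-C9 is further along than O5-C2. How evenly do the two bonds form in each member? The synchronicity at the transition state of the 3,5-difluorophenyl member, 0.72, is smaller than that at the transition state of the 1,3-dioxolan-2-yl member, 0.89. Along the path, the transition state is early in both members. For the other reacting atoms and the forming bonds on average, the two members are about the same in the mean share of their change in bond order that the two forming bonds have made, the charge on C8, the charge on O5 and the charge on C9, all at the transition state. Back on the swapped carbon, the charge on C2 at the transition state of the 3,5-difluorophenyl member, -0.02 e, is more positive than that at the transition state of the 1,3-dioxolan-2-yl member, -0.05 e.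

The step ends in the five-membered ring, `C[C:9]1=[C:2](c2cc(F)cc(F)c2)[O:5][N:6](C2CC2)[CH2:8]1` for one member and `C[C:9]1=[C:2](C2OCCO2)[O:5][N:6](C2CC2)[CH2:8]1` for the other, with a double bond between C2 and C9. For these end points, the reaction energy in electronic energy between the minima at the two ends of the path at ωB97M-V/def2-TZVP//B3LYP-D3(BJ)/def2-SVP in the gas phase for the 1,3-dioxolan-2-yl member, -42.8 kcal/mol, is lower than that for the 3,5-difluorophenyl member, -40.6 kcal/mol.

One more look at the barriers, this time from the method that gave the geometries. The 3,5-difluorophenyl member has a barrier for the 3,5-difluorophenyl member of 17.1 kcal/mol in electronic energy above the complex of the two partners at B3LYP-D3(BJ)/def2-SVP in the gas phase. The 1,3-dioxolan-2-yl member shows a barrier for the 1,3-dioxolan-2-yl member of 15.6 kcal/mol in electronic energy above the complex of the two partners at B3LYP-D3(BJ)/def2-SVP in the gas phase.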